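The bonds to be made and broken are read from the drawn reaction, `CC(C)C/[C:5]([CH-:4][N+:6]#[C:1]C)=[N:2]\C>>CC(C)C[c:5]1[cH:4][n:6][c:1](C)[n:2]1C`. The step drawn here, read from left to right, is a ring closure of a C-imidoyl nitrile ylide to an imidazole. One bond forms, C1-N2, and no drawn bond breaks. The reactant is an open chain whose backbone runs N2, C5, C4, N6, C1, with N2 and C1 at its two ends. C1 is joined to N6 by a triple bond and carries a methyl group. N6 bears a formal positive charge. C4 carries one hydrogen and a formal negative charge. C5 bears an isobutyl group and is joined to N2 by a double bond, and N2 carries a methyl group. The new C1-N2 bond joins the two ends of that backbone. The product is a neutral imidazole, a five-membered ring of three carbons and two nitrogens, with no formal charge on any atom. In a Kekulé drawing of the product, C1-N6 drops to a double bond, C5-N2 drops to a single bond, and C4-C5 rises to a double bond. The formal charges on N6 and C4 are gone on the product side. N2, with its methyl group, is bound to C1 and C5 by single bonds in that drawing. The class is one in which one molecule becomes another; energies, geometries and harmonic frequencies alike come from B3LYP-D3(BJ)/def2-SVP, gas phase; the two reaction energies told here are taken between the reactant and the product, each at its lowest located minimum, as the product side's energy less the reactant side's; 298.15 K, every species an ideal gas at 1 atm. A correction of +4.2 kcal/mol leads from this step's reaction energy of -61.2 kcal/mol in electronic energy to -57.0 kcal/mol in free energy. The correction splits into +1.9 kcal/mol from zero-point energy and thermal enthalpy and +2.3 kcal/mol from the entropy term. For the 14,077 computed steps of whatever class in which one molecule becomes another, the largest with 26 non-hydrogen atoms, the corrections centre on a median of 0.0 kcal/mol, with four in five between -1.7 kcal/mol and +2.8 kcal/mol; for any such step of a class not counted here the electronic reaction energy stands as the estimate; margin 2.8 kcal/mol. Within the class, over 43 counted steps, the correction has its median at +4.9 kcal/mol; +4.0 kcal/mol to +5.7 kcal/mol holds four of five; this step lies inside that range. To estimate the reaction energy in free energy of a further step of this class, add 4.9 kcal/mol to its electronic reaction energy and allow 0.9 kcal/mol (how far that range reaches from its median); such a margin covers the correction alone and says nothing of how accurate either reaction energy is. This step by the coarser rule: -61.2 kcal/mol unchanged, against -57.0 kcal/mol from the calculation, a gap of 4.2 kcal/mol, outside that rule's margin of 2.8 kcal/mol. With the class known, -61.2 kcal/mol plus 4.9 kcal/mol comes to -56.3 kcal/mol, which leaves 0.7 kcal/mol to the computed -57.0 kcal/mol, inside the class's margin of 0.9 kcal/mol; of the two the class's rule lands nearer.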